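I start with the bonds to be made and broken in `CO[C:7](=[S:5])[O:4][c:6]1ccc(C(=O)N(C)C)cc1>>CO[C:7]([S:5][c:6]1ccc(C(=O)N(C)C)cc1)=[O:4]`: C6-S5 forms and C6-O4 breaks. C6 is the ring carbon that carries O4 on the left of the arrow and S5 on the right. O4 and S5 are attached to C7 on both sides of the arrow. A methoxy group stands on C7 on both sides as well. The dimethylamide group stands on the ring carbon opposite C6, and nothing in that group changes as drawn. Now I look at C7. O4-C7 rises to a double bond. C7-S5 drops to a single bond.

The step drawn here, read from left to right, is a 1,3 shift of an aryl group from oxygen to sulfur in O-aryl thiono compounds.

I write down what is open. How high is the saddle point between these two structures? From which point do I count that height? How much does the number move when the same structures go to another level? And where does the step end in energy? I take these in turn.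

I need a convention before I can quote anything. The setting, unless another is named: electronic energy, ωB97M-V/def2-TZVP//B3LYP-D3(BJ)/def2-SVP, the gas phase, with a barrier measured from the reactant at its lowest located minimum. With that settled, I commit to a figure. The step has a 44.6 kcal/mol barrier above the reactant at its lowest located minimum, in electronic energy at ωB97M-V/def2-TZVP//B3LYP-D3(BJ)/def2-SVP in the gas phase.

Now the start of the count. One molecule rearranges here. There are no two partners, so I have no separated pair and no complex to choose between. The path still has a minimum at its reactant end, and that is a starting point of its own. The step has a 40.9 kcal/mol barrier above the minimum at the reactant end of the path, in electronic energy at ωB97M-V/def2-TZVP//B3LYP-D3(BJ)/def2-SVP in the gas phase. I write each figure down with its own zero beside it and move on.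

Next comes the level of theory. What does each level give for this saddle point? With the saddle point and the minima on both sides kept as optimised at B3LYP-D3(BJ)/def2-SVP, the barrier in electronic energy above the reactant at its lowest located minimum in the gas phase comes to 43.3 kcal/mol at B3LYP-D3(BJ)/def2-SVP, 41.0 kcal/mol at B3LYP-D3(BJ)/def2-TZVP, 44.1 kcal/mol at PBE0-D3(BJ)/def2-SVP, 45.2 kcal/mol at ωB97X-D/def2-TZVP and 44.6 kcal/mol at ωB97M-V/def2-TZVP.

I now set three of these beside the level that produced the geometries, one at a time. I begin with the pair that shares a functional. Going from B3LYP-D3(BJ)/def2-SVP to B3LYP-D3(BJ)/def2-TZVP//B3LYP-D3(BJ)/def2-SVP, in electronic energy in the gas phase, lowers the barrier, counted from the reactant at its lowest located minimum, by 2.3 kcal/mol. Next, going from B3LYP-D3(BJ)/def2-SVP to PBE0-D3(BJ)/def2-SVP//B3LYP-D3(BJ)/def2-SVP, in electronic energy in the gas phase, moves the barrier, counted from the reactant at its lowest located minimum, by 0.8 kcal/mol: the two values count as about the same. Last, going from B3LYP-D3(BJ)/def2-SVP to ωB97X-D/def2-TZVP//B3LYP-D3(BJ)/def2-SVP, in electronic energy in the gas phase, raises the barrier, counted from the reactant at its lowest located minimum, by 1.9 kcal/mol.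

One question remains: where does the step lead? On the right of the arrow, C6 is bonded to S5 and O4 is doubly bonded to C7.

The step shows a reaction energy that comes to -16.1 kcal/mol between the minima at the two ends of the path, in electronic energy at B3LYP-D3(BJ)/def2-SVP in the gas phase. The step has a reaction energy that comes to -17.9 kcal/mol between the minima at the two ends of the path, in electronic energy at ωB97M-V/def2-TZVP//B3LYP-D3(BJ)/def2-SVP in the gas phase.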